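`COC(C)(C)[C:8]#[CH:4].C[BH:3]C`

At the triple bond of the alkyne, C4 is the terminal carbon and carries one hydrogen, while C8 carries a quaternary carbon that bears a methoxy group and two methyl groups. The partner is dimethylborane, whose boron B3 carries two methyl groups and the hydrogen H3. Drawn in full, the step is `COC(C)(C)[C:8]#[CH:4].C[BH:3]C>>COC(C)(C)[C:8](=[CH2:4])[B:3](C)C`.

The step drawn here, read from left to right, is a hydroboration of an alkyne by a free monomeric borane, boron and hydrogen adding to one side over four centres.

What stands on each side? The left side has two molecules, the alkyne `[CH:4]#[C:8]C(C)(C)OC` and the borane `CBC`. The right side has one molecule, the alkene `[CH2:4]=[C:8]([B:3](C)C)C(C)(C)OC`, which has a dimethylboryl group on C8 and a methylene end at C4.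

Which bonds are new, and which are gone? Two bonds are new on the product side: C8-B3 and C4-H3. One bond is gone: B3-H3. C8-C4 is drawn as a triple bond on the left and as a double bond on the right.

Which carbon takes which atom? Boron B3 is bonded on the right to C8, the carbon next to the quaternary centre. The former H3 is bonded to C4, the terminal carbon, which now bears two hydrogens.

For both reaction energies the reactant side's energy is taken off the product side's: a difference between the separate, relaxed molecules of the two sides; the geometries, the harmonic frequencies and the energies all come from one level, B3LYP-D3(BJ)/def2-SVP in the gas phase; in this class two molecules become one.

For this step the calculation gives a reaction energy of -52.2 kcal/mol in electronic energy and of -47.6 kcal/mol with zero-point energy: its correction is +4.6 kcal/mol.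

Every vibration keeps some energy even at absolute zero, its zero-point energy; where two molecules join, part of their translation and rotation turns into new vibrations, which add to the product side's zero-point energy.

Over 22,029 computed steps of every class in which two molecules become one (up to 28 non-hydrogen atoms), +4.5 kcal/mol is the median correction, and from +3.4 kcal/mol to +5.6 kcal/mol lie four in five; a step of an unknown class can go by this: add 4.5 kcal/mol to its electronic reaction energy, give or take 1.1 kcal/mol. That margin comes from the classes counted, most of them cycloadditions, and holds less often outside them.

Counting this class alone, 104 steps give a median correction of +4.4 kcal/mol, four in five between +3.8 kcal/mol and +4.6 kcal/mol; this step lies at the upper end of that range.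

On a further step of the class the estimate of the reaction energy with zero-point energy is its electronic reaction energy plus 4.4 kcal/mol, give or take 0.6 kcal/mol, as far as that range reaches from the median; the margins told here describe the correction's spread, not the reaction energy's accuracy.

This step by the coarser rule: -47.7 kcal/mol, against -47.6 kcal/mol from the calculation, a gap of 0.1 kcal/mol, inside that rule's margin of 1.1 kcal/mol.

The class's rule on this step: -52.2 kcal/mol plus 4.4 kcal/mol gives -47.8 kcal/mol, 0.2 kcal/mol from the computed -47.6 kcal/mol, inside the class's margin of 0.6 kcal/mol; here the coarser rule comes nearer.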